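`C=C([C:7](C)=[O:4])[CH:5](N)[OH:9]`

The bonds C7-H5 and O4-H9 have to be made, and the bonds C5-H5 and O9-H9 have to be broken, in the step `C=C([C:7](C)=[O:4])[CH:5](N)[OH:9]>>C=C([CH:7](C)[OH:4])[C:5](N)=[O:9]`. In this step, as in every member of its class, a carbon-hydrogen bond forms, a hydrogen-oxygen bond forms, a carbon-hydrogen bond breaks, a hydrogen-oxygen bond breaks, a carbon-oxygen single bond becomes a double bond and a carbon-oxygen double bond becomes a single bond; the members are steps that start from one molecule, all from two public data sets and recomputed here. The sorting looks at the changing bonds and at which of them share an atom, at nothing beyond in the molecule; the members hold up to 10 non-hydrogen atoms. The reactant `C=C([C:7](C)=[O:4])[CH:5](N)[OH:9]` is an open chain built around one alkene carbon, which is doubly bonded to a methylene end and carries two further carbons, C7 and C5. C7 is the carbon of a ketone group: it holds a methyl group and is doubly bonded to O4. C5 holds an amino group, the hydrogen H5 and the hydroxyl oxygen O9, which bears H9. C5 and C7 share no bond; the alkene carbon stands between them. Both hydrogens change their partners: H5 passes from C5 to C7, and H9 passes from O9 to O4. C5-O9 rises to a double bond, and C7-O4 drops to a single bond. At the saddle point the reacting atoms C5, H5, C7, O4, H9 and O9 form a ring of six atoms. In the product `C=C([C:5](N)=[O:9])[CH:7](C)[OH:4]`, C5 is the carbonyl carbon of an amide group, and C7 is a carbinol carbon bearing the former H5 and a hydroxyl group. Counted from the minimum at the reactant end of the path: electronic energies, gas phase, geometries from B3LYP-D3(BJ)/def2-SVP throughout. This step's barrier is 51.7 kcal/mol at B3LYP-D3(BJ)/def2-SVP and 58.1 kcal/mol at ωB97M-V/def2-TZVP: it moves by +6.4 kcal/mol. Among the 80 steps of its class computed alike the median move is +3.2 kcal/mol; between +1.9 kcal/mol and +5.4 kcal/mol lie eight of ten: this step lies over the upper end of that span. The rule to carry over to a next step of this class computed alike: barrier at B3LYP-D3(BJ)/def2-SVP plus the class's median gives the barrier at ωB97M-V/def2-TZVP, within 2.2 kcal/mol for eight of ten or more of the steps counted. Taken as it is, this step's barrier at B3LYP-D3(BJ)/def2-SVP misses the one at ωB97M-V/def2-TZVP by 6.4 kcal/mol; with the median added the sum reads 54.9 kcal/mol and misses by 3.2 kcal/mol: outside the allowance. This step is one of the 80 steps counted.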